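The labelled reaction fixes the bonds at stake: `C[C:6]1(C)[C:7](=O)[O:1][C@H:8]1C1OCCO1>>C[C:6](C)=[C:7]=O.C1COC([CH:8]=[O:1])O1`. Two bonds break, C6-C8 and O1-C7. C6-C7 rises to a double bond, and C8-O1 rises to a double bond. Every pair of reacting atoms joined in the products is already joined in the reactant, and the sole change in connectivity is the loss of the two breaking bonds. The reactant `C[C:6]1(C)[C:7](=O)[O:1][C@H:8]1C1OCCO1` contains a four-membered ring of three carbon atoms and one oxygen atom. C6 carries two methyl groups, C7 carries the carbonyl oxygen outside the ring, and C8 carries a hydrogen atom and a five-membered ring with two oxygen atoms. That five-membered ring stays intact. C6 and C7 end up in `CC(C)=C=O`, while C8 and O1 end up in `O=CC1OCCO1`.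

As drawn, from left to right, this step is a [2+2] cycloreversion of a beta-lactone to a ketene and a carbonyl compound.

How high does the saddle point of this step lie? What does "the barrier" mean when a single saddle point can be quoted as several numbers? How far apart do those numbers lie, and where does the path end? A barrier is a difference between two points on an energy surface. Its value carries a kind of energy, a starting point, a level of theory and a medium, and each of these has to be named beside the number. Throughout, the level is ωB97M-V/def2-TZVP//B3LYP-D3(BJ)/def2-SVP in the gas phase and the energies are given in electronic energy, unless something else is named; a barrier is counted from the reactant at its lowest located minimum.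

For the opening of the four-membered ring, the calculation finds a barrier of 63.0 kcal/mol in electronic energy above the reactant at its lowest located minimum at ωB97M-V/def2-TZVP//B3LYP-D3(BJ)/def2-SVP in the gas phase.

A further comparison exchanges only the way in which the energy is evaluated. Side by side, keeping the structures of the saddle point and of the minima on both sides as B3LYP-D3(BJ)/def2-SVP gave them, the barrier in electronic energy above the reactant at its lowest located minimum in the gas phase is 59.9 kcal/mol at B3LYP-D3(BJ)/def2-SVP, 63.4 kcal/mol at M06-2X/6-311+G(d,p), 66.0 kcal/mol at M06-2X/6-31G(d), 64.9 kcal/mol at ωB97X-D/6-311+G(d,p) and 63.0 kcal/mol at ωB97M-V/def2-TZVP.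

The same comparison can be stated as a shift from the level that supplied the geometries. Set against B3LYP-D3(BJ)/def2-SVP, M06-2X/6-311+G(d,p)//B3LYP-D3(BJ)/def2-SVP raises the barrier, counted from the reactant at its lowest located minimum, by 3.6 kcal/mol, both in electronic energy in the gas phase. Likewise, set against B3LYP-D3(BJ)/def2-SVP, M06-2X/6-31G(d)//B3LYP-D3(BJ)/def2-SVP raises the barrier, counted from the reactant at its lowest located minimum, by 6.1 kcal/mol, both in electronic energy in the gas phase. In the same way, set against B3LYP-D3(BJ)/def2-SVP, ωB97X-D/6-311+G(d,p)//B3LYP-D3(BJ)/def2-SVP raises the barrier, counted from the reactant at its lowest located minimum, by 5.1 kcal/mol, both in electronic energy in the gas phase.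

The remaining question is where the step leads. The step carries a reaction energy in electronic energy between the minima at the two ends of the path at B3LYP-D3(BJ)/def2-SVP in the gas phase that comes to 31.7 kcal/mol. For the same step the calculation also yields a reaction energy in electronic energy between the minima at the two ends of the path at ωB97M-V/def2-TZVP//B3LYP-D3(BJ)/def2-SVP in the gas phase that comes to 35.1 kcal/mol.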